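`C[CH:3]=[N+:2]=[N-:7].C1COC([C:8]#[N:6])O1`

A methyl group and one hydrogen sit on C3 of the diazo compound `C[CH:3]=[N+:2]=[N-:7]`, and C3 is bonded to the middle nitrogen N2, which bears the formal positive charge; the terminal nitrogen N7 bears the formal negative charge. In the nitrile `C1COC([C:8]#[N:6])O1`, the cyano group consists of C8 and N6, and C8 is attached to a carbon of a five-membered ring; that ring carbon stands between the two oxygen atoms of the ring and carries one hydrogen. The whole reaction is `C[CH:3]=[N+:2]=[N-:7].C1COC([C:8]#[N:6])O1>>C[C@@H:3]1[N:2]=[N:7][N:6]=[C:8]1C1OCCO1`. As drawn, from left to right, this step is a 1,3-dipolar cycloaddition of a diazo compound to a nitrile.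

The nitrile carbon C8 carries no hydrogen, and the ring carbon is its one substituent, while the nitrile nitrogen N6 has no substituent at all. Two bonds form, and each joins an end of the diazo unit to an end of the nitrile: C3-C8 forms between the two carbon atoms, and N7-N6 forms between the two nitrogen atoms. C3-N2 drops to a single bond, and C8-N6 drops from a triple to a double bond. N2-N7 is drawn double on both sides of the arrow. No bond of the ring with the two oxygen atoms changes, and the methyl group stays on C3. New in the product `C[C@@H:3]1[N:2]=[N:7][N:6]=[C:8]1C1OCCO1` is a second five-membered ring, made of C3, N2, N7, N6 and C8. In it C3 is a saturated carbon, drawn with a defined configuration, that bears the methyl group and one hydrogen; C8 bears the ring with the two oxygen atoms, and the formal charges are gone.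

On geometries from B3LYP-D3(BJ)/def2-SVP throughout: electronic energies in the gas phase, with barriers from the separated molecules. This step's barrier reads 16.2 kcal/mol at M06-2X/def2-TZVP and 14.5 kcal/mol at ωB97M-V/def2-TZVP, a move by -1.7 kcal/mol. That move has a median of -1.7 kcal/mol in its class (44 steps computed alike) and runs from -2.8 kcal/mol to -1.0 kcal/mol in eight of ten: this step lies inside that span. Add the class's median to a barrier at M06-2X/def2-TZVP: in eight of ten or more of these steps the sum lay within 1.1 kcal/mol of the barrier at ωB97M-V/def2-TZVP; on a next step of the class allow for as much. For this step too the sum came within the allowance: 14.5 kcal/mol, 0.0 kcal/mol from its barrier at ωB97M-V/def2-TZVP; taken as it is, the barrier at M06-2X/def2-TZVP misses that at ωB97M-V/def2-TZVP by 1.7 kcal/mol; this step is one of the 44 steps counted.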